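What correction does the barrier of the step below carry, which way does it go, and what margin belongs to a further step of its class?

In the dipole `CC(=O)[N-:8][N+:2](C)=[CH2:5]`, N8 carries a formal negative charge and an acetyl group, and the neighbouring N2 carries a formal positive charge, a methyl group and a double bond to the methylene end C5. In the alkene `CO[C:6](C)=[CH2:9]`, C6 carries a methoxy group, a methyl group and a double bond to the methylene end C9. The reaction as drawn is `CC(=O)[N-:8][N+:2](C)=[CH2:5].CO[C:6](C)=[CH2:9]>>CO[C@:6]1(C)[N:8](C(C)=O)[N:2](C)[CH2:5][CH2:9]1`. As drawn, from left to right, this step is a 1,3-dipolar cycloaddition of an azomethine imine to an alkene.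

C5-C9 forms between the two methylene ends, and N8-C6 forms between the nitrogen with the acetyl group and the carbon with the methoxy group. C5-N2 drops to a single bond, and C9-C6 drops to a single bond. The product `CO[C@:6]1(C)[N:8](C(C)=O)[N:2](C)[CH2:5][CH2:9]1` has a new ring of five atoms, in which N2 and N8 are neutral, C5 and C9 are methylene groups, and C6 has single bonds to N8, C9, the methoxy oxygen and the methyl group.

Both barriers count from the separated molecules, at B3LYP-D3(BJ)/def2-SVP in the gas phase, with geometries and harmonic frequencies of that level; in this class two molecules meet at the saddle point. The path computed for this step runs through the endo saddle point. Endo and exo go by the alkene's methyl group here, and not by its ether group. At absolute zero the vibrations still hold energy, the zero-point energy; its change up to the saddle point corrects the electronic barrier. For this step the calculation gives 5.9 kcal/mol in electronic energy and 7.1 kcal/mol with zero-point energy: its correction is +1.2 kcal/mol. In the 101 steps counted for this class the median correction is +1.5 kcal/mol, four in five from +1.2 kcal/mol to +1.7 kcal/mol; this step's correction lies at the lower end of that range. The rule to carry over: electronic barrier plus 1.5 kcal/mol gives the barrier with zero-point energy, within 0.3 kcal/mol for at least four in five counted steps. Checked on this step itself: 7.4 kcal/mol from the rule, 7.1 kcal/mol from the calculation, a distance of 0.3 kcal/mol, inside the margin.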